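Here is today's case: `c1n[cH:7][n:2][n:8][cH:9]1.c1ccc(CC[C:3]#[CH:6])cc1>>c1ccc(CC[c:3]2[cH:7]nc[cH:9][cH:6]2)cc1.[N:8]#[N:2]`. Begin with the frontier orbitals, and with who is who: partner A is `c1[cH:9][n:8][n:2][cH:7]n1`, which bears N2, C7, N8 and C9, and partner B is `[CH:6]#[C:3]CCc1ccccc1`, which bears C3 and C6. On one side you have the HOMO of partner A at -6.6 eV at B3LYP-D3(BJ)/def2-SVP and the LUMO of partner A at -2.3 eV at B3LYP-D3(BJ)/def2-SVP. On the other you have the HOMO of partner B at -6.7 eV at B3LYP-D3(BJ)/def2-SVP and the LUMO of partner B at -0.3 eV at B3LYP-D3(BJ)/def2-SVP. Which pairing of orbitals lies closer? The gap from the HOMO of partner B to the LUMO of partner A at B3LYP-D3(BJ)/def2-SVP, 4.4 eV, is smaller than the gap from the HOMO of partner A to the LUMO of partner B at B3LYP-D3(BJ)/def2-SVP, 6.4 eV.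

Now read the drawing. Partner A is a six-membered ring with three nitrogen atoms, and N2 and N8 are bonded to each other. C7 is the neighbour of N2, C9 is the neighbour of N8, and each of these two carbons bears a hydrogen. In partner B, C6 bears a hydrogen and C3 bears the chain that ends in the phenyl group. Which bonds have to change? C9-C6 and C7-C3 form, C9-N8 and N2-C7 break, and N2 and N8 leave as dinitrogen. As drawn, from left to right, this step is a Diels-Alder reaction of a triazine or pyridazine with an alkyne in which dinitrogen leaves in the same kinetic step. From the saddle point the path followed at this level leads down to the aromatic ring and dinitrogen and passes the bicyclic adduct's geometry without stopping at a minimum.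

What do you ask next? Which new bond has come further at the saddle point, how much have the two ring bonds given way, and how high is the climb?

Take the geometry. The optimised structure has lengths of 2.12 Å for C9-C6 and 2.23 Å for C7-C3 and 1.38 Å for C9-N8 and 1.38 Å for N2-C7 at the transition state. Compare C9-N8 at 1.33 Å at the reactant end of the path and N2-C7 at 1.33 Å. For the electronic side of the story, one convention: the charges are IAO charges and the bond orders are of Wiberg's kind, in the IAO basis, at B3LYP-D3(BJ)/def2-SVP. How far has each bond come? C9-C6 stands at 26% of its change in bond order at the transition state, and C7-C3 stands at 22% of its change in bond order. C9-N8 stands at 16% of its change in bond order, and N2-C7 stands at 15% of its change in bond order. The four forming and breaking bonds have made 20% of their change in bond order on average, and the transition state is early. What about the sequence along the path? Along the path C9-C6 changes before C9-N8, and along the path C7-C3 changes before N2-C7. The path runs in two stages through a single transition state, with no minimum between them.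

Which partner gives electrons? Partner B has given up 0.08 e of charge at the transition state, and partner A has taken up 0.08 e of charge at the transition state.

Now to energies. Unless something else is named, an energy here is a free energy (harmonic, 1 atm) at ωB97M-V/def2-TZVP on geometries from B3LYP-D3(BJ)/def2-SVP in the gas phase and a barrier is counted from the separated molecules. What does it cost to bend each partner into shape? The electronic distortion energy of partner A at B3LYP-D3(BJ)/def2-SVP in the gas phase, 22.0 kcal/mol, is larger than that of partner B, 13.0 kcal/mol. And what comes back from their contact? The two partners have an electronic interaction energy of -17.8 kcal/mol between the two distorted partners at the transition state at B3LYP-D3(BJ)/def2-SVP in the gas phase.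

How high is the climb? The calculation gives a 35.9 kcal/mol barrier above the separated molecules, in free energy (harmonic, 1 atm) at ωB97M-V/def2-TZVP//B3LYP-D3(BJ)/def2-SVP in the gas phase. And where does the step end? It ends at a reaction energy of -97.7 kcal/mol between the separate, relaxed molecules of the two sides, in free energy (harmonic, 1 atm) at ωB97M-V/def2-TZVP//B3LYP-D3(BJ)/def2-SVP in the gas phase.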